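I read the drawing before I touch any energy. The reaction of the difluoromethyl member is `CC[N:7]=[N+:1]=[N-:4].C[C:8]#[C:2]C(F)F>>CC[n:7]1[n:1][n:4][c:2](C(F)F)[c:8]1C`. The azide is `CC[N:7]=[N+:1]=[N-:4]`. An ethyl group sits on N7. N1 is the central nitrogen and carries the formal plus charge. N4 is the terminal nitrogen, carries the formal minus charge and bears no group. The alkyne here is `C[C:8]#[C:2]C(F)F`. A methyl group sits on C8 and the difluoromethyl group sits on C2.

The other three members keep the azide and keep the methyl group on C8. The labels mean the same atoms throughout. Only the group on C2 differs. I write the three alkynes down: `C[C:8]#[C:2]c1cccnc1` for the 3-pyridyl member, `C[C:8]#[C:2]c1ncco1` for the oxazol-2-yl member and `C[C:8]#[C:2]c1ccccn1` for the 2-pyridyl member.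

Now I look at what has to happen. The product of the difluoromethyl member is `CC[n:7]1[n:1][n:4][c:2](C(F)F)[c:8]1C`. N7-C8 forms. N4-C2 forms. The same two bonds form in each member, and no bond breaks as drawn. At the transition state the reacting atoms form a ring of five atoms: N7, N1, N4, C2 and C8. In the product C2 is bonded to N4 and to C8, and C8 is bonded to N7. The varied group therefore stands directly on an atom that takes up a new bond.

Next I sort the groups, looking at the atom joined to C2. In the difluoromethyl member that atom is a saturated carbon with two fluorines and one hydrogen. In the other three it is a ring carbon. That gives me one open-chain group and three rings. The rings divide again. Each pyridyl ring has six atoms, and the oxazole ring has five. In the 2-pyridyl group the ring nitrogen is bonded directly to the carbon joined to C2. In the oxazol-2-yl group that carbon has the ring nitrogen on one side and the ring oxygen on the other. In the 3-pyridyl group one ring carbon stands between that carbon and the ring nitrogen. By the place of the nitrogen, the 2-pyridyl and oxazol-2-yl groups go together and the 3-pyridyl group stands apart.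

Three questions are open. How high is the barrier in each member? Which other quantity changes from member to member along with it? How evenly do the two new bonds come in?

I need an energy scale now. The level is ωB97M-V/def2-TZVP//B3LYP-D3(BJ)/def2-SVP in the gas phase and the energies are given in electronic energy, unless something else is named; a barrier is counted from the complex of the two partners. The calculation ranks the four in rising order of the barrier in electronic energy above the complex of the two partners at ωB97M-V/def2-TZVP//B3LYP-D3(BJ)/def2-SVP in the gas phase: the difluoromethyl member, 23.4 kcal/mol, and the oxazol-2-yl member, 24.2 kcal/mol, about the same; the 2-pyridyl member, 25.9 kcal/mol, and the 3-pyridyl member, 25.9 kcal/mol, about the same. Across the members I have a range of 2.5 kcal/mol between the lowest and the highest value of the barrier in electronic energy above the complex of the two partners at ωB97M-V/def2-TZVP//B3LYP-D3(BJ)/def2-SVP in the gas phase in the series.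

I take the other quantities one at a time. The reaction energy comes up next. How much energy separates the two ends of the path in each member? The calculation arranges them in rising order of the reaction energy in electronic energy between the minima at the two ends of the path at ωB97M-V/def2-TZVP//B3LYP-D3(BJ)/def2-SVP in the gas phase: the 2-pyridyl member, -73.8 kcal/mol, and the oxazol-2-yl member, -73.7 kcal/mol, and the difluoromethyl member, -73.6 kcal/mol, about the same; the 3-pyridyl member, -69.6 kcal/mol.

Now a length. N4-C2 ends on the atom that carries the varied group. How long is it at the saddle point? The optimised structures place the members in rising order of the length of N4-C2 at the transition state: the difluoromethyl member, 2.18 Å; the 3-pyridyl member, 2.22 Å, and the 2-pyridyl member, 2.24 Å, and the oxazol-2-yl member, 2.24 Å, about the same.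

The other new bond belongs beside it, member by member. For the difluoromethyl member I read 2.21 Å for N7-C8 and 2.18 Å for N4-C2 at the transition state of the difluoromethyl member. N7-C8 at the transition state of the 3-pyridyl member, 2.20 Å, and N4-C2, 2.22 Å, are about the same. N4-C2 at the transition state of the oxazol-2-yl member, 2.24 Å, is longer than N7-C8, 2.19 Å. N7-C8 at the transition state of the 2-pyridyl member, 2.23 Å, and N4-C2, 2.24 Å, are about the same.

I want a second measure of the same saddle points. The bond orders are of Wiberg's kind, in the IAO basis, at B3LYP-D3(BJ)/def2-SVP. How far have the new bonds come? On average the two forming bonds stand at 21% of their change in bond order at the transition state of the difluoromethyl member, and on average the two forming bonds stand at 21% of their change in bond order at the transition state of the 3-pyridyl member. On average the two forming bonds stand at 21% of their change in bond order at the transition state of the oxazol-2-yl member, and on average the two forming bonds stand at 20% of their change in bond order at the transition state of the 2-pyridyl member. The transition state is early in all four members.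

That leaves the question of evenness. How evenly do the two new bonds change in each member? For the first two groups in my list I find a synchronicity of 0.98 at the transition state of the difluoromethyl member, beside a synchronicity of 1.00 at the transition state of the 3-pyridyl member. For the remaining two I find a synchronicity of 0.98 at the transition state of the oxazol-2-yl member, beside a synchronicity of 0.98 at the transition state of the 2-pyridyl member.

I finish bond by bond. Which new bond has come further in each member? At the transition state of the difluoromethyl member, N4-C2 and N7-C8 are about equally far along, and N7-C8 and N4-C2 are about equally far along at the transition state of the 3-pyridyl member. N7-C8 and N4-C2 are about equally far along at the transition state of the oxazol-2-yl member, and N4-C2 and N7-C8 are about equally far along at the transition state of the 2-pyridyl member.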